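`CC(C)C[C@@H:3]1[CH:1]=[CH:9][CH2:6][S@:7](=O)[O:8]1`

The isobutyl group of this sultine sits on C3, the ring carbon that also carries O8. C3 is bonded to the alkene carbon C1 as well, and it bears one hydrogen. The other reacting carbon, C6, carries no substituent: it is a methylene carbon between the alkene carbon C9 and S7. S7 carries an oxygen outside the ring, besides O8 inside it, and has no other group. Going round the ring as drawn, the six atoms are C3, C1, C9, C6, S7 and O8, with a double bond between C1 and C9. Both C3 and S7 are drawn as stereocentres.

The reaction as drawn is `CC(C)C[C@@H:3]1[CH:1]=[CH:9][CH2:6][S@:7](=O)[O:8]1>>CC(C)C/[CH:3]=[CH:1]/[CH:9]=[CH2:6].O=[S:7]=[O:8]`. As drawn, from left to right, this step is a retro-hetero-Diels-Alder loss of sulfur dioxide from a sultine to a diene.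

Two bonds of the ring break, C6-S7 and C3-O8, and the ring is gone. The carbon chain C3, C1, C9, C6 stays whole and becomes the diene, with the isobutyl group still on C3. In that chain C1-C3 and C6-C9 rise to double bonds, and C9-C1 drops to a single bond. O8-S7 rises to a double bond in sulfur dioxide, which leaves with the second oxygen of S7. Neither stereocentre remains in the products.

In this discussion, bond orders are Wiberg bond orders in the IAO basis. For the energy profile, barriers are counted from the minimum at the reactant end of the path; unless something else is named they are given in electronic energy, in the gas phase, at B3LYP-D3(BJ)/def2-SVP.

The atoms to look at along the path are C6 and S7 on one side of the ring, and C3 and O8 on the other. In the calculation, 1% into the stretch of the path in which the bonds change, the electronic energy at B3LYP-D3(BJ)/def2-SVP in the gas phase stands at 3.4 kcal/mol above the minimum at the reactant end of the path; C6-S7 is 1.89 Å long (bond order 0.79), C3-O8 is 1.47 Å long (0.89).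

Where does the transition state lie? The transition state lies at 45% of the stretch of the path in which the bonds change. How high is it? The calculation finds a barrier of 16.8 kcal/mol in electronic energy above the minimum at the reactant end of the path at B3LYP-D3(BJ)/def2-SVP in the gas phase. Beside it stands a barrier of 20.5 kcal/mol in electronic energy above the minimum at the reactant end of the path at ωB97M-V/def2-TZVP//B3LYP-D3(BJ)/def2-SVP in the gas phase. How far have the two breaking bonds changed there? The two breaking bonds have made 55% of their change in bond order at the transition state, on average: by that measure (under 40% early, over 60% late) it is central; where it lies on the way, in per cent of the stretch, is another measure. The path runs in one stage.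

C6, S7, C3 and O8 are again the atoms to look at. On the computed path, 99% into the stretch of the path in which the bonds change, the electronic energy at B3LYP-D3(BJ)/def2-SVP in the gas phase stands at 8.3 kcal/mol above the minimum at the reactant end of the path; C6-S7 is 2.76 Å long (bond order 0.10), C3-O8 is 2.53 Å long (0.06). The point at 99% of that stretch is not the path's end: its energy stands 2.0 kcal/mol above the minimum at the product end of the path. For the whole step, the calculation gives a reaction energy in electronic energy between the minima at the two ends of the path at B3LYP-D3(BJ)/def2-SVP in the gas phase that comes to 6.3 kcal/mol.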